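Which number is "the barrier" of this step, when one saddle point comes with several?

Five atoms make up the ring in which the bonds change, and the step as drawn is `c1ccc([N-:6][N+:7]#[CH:5])cc1.C[CH:2]=[O:9]>>C[C@@H:2]1[N:6](c2ccccc2)[N:7]=[CH:5][O:9]1`. As drawn, from left to right, this step is a 1,3-dipolar cycloaddition of a nitrile imine to a carbonyl group. Read the drawing from the left. C5 carries one hydrogen and is bonded to N7, N7 is bonded to N6, and N6 carries the phenyl ring; C2 and O9 are the carbon and oxygen of the carbonyl group. C5-O9 and N6-C2 are the new bonds, C5-N7 drops from a triple to a double bond, and O9-C2 drops to a single bond. The product holds these five atoms as a ring, with a methyl group on C2 and the phenyl ring on N6.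

Two questions stand open. How high is the saddle point above the two molecules? How far does that height move from one kind of energy to the next? Every answer below describes the same structure, and each is correct for what it counts.

We need a convention to begin with: unless something else is named, an energy here is an electronic energy at ωB97M-V/def2-TZVP on geometries from B3LYP-D3(BJ)/def2-SVP in the gas phase, and a barrier is counted from the separated molecules. The calculation gives a 5.9 kcal/mol barrier in electronic energy above the separated molecules at ωB97M-V/def2-TZVP//B3LYP-D3(BJ)/def2-SVP in the gas phase.

Now take the kinds of energy in turn, starting from this bare electronic value. Zero-point energy comes first, with a 7.3 kcal/mol barrier in electronic energy with zero-point energy above the separated molecules at ωB97M-V/def2-TZVP//B3LYP-D3(BJ)/def2-SVP in the gas phase.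

The enthalpy of activation is the enthalpy of the saddle point minus that of the separated molecules, a difference that includes vibrational, rotational and translational heat terms. For this step, the saddle point has a 6.7 kcal/mol barrier in enthalpy above the separated molecules at ωB97M-V/def2-TZVP//B3LYP-D3(BJ)/def2-SVP in the gas phase. Going from electronic energy to enthalpy at B3LYP-D3(BJ)/def2-SVP in the gas phase moves the barrier, counted from the separated molecules, by 0.8 kcal/mol, which counts as about the same.

Free energy then brings a 19.3 kcal/mol barrier in free energy (harmonic, 1 atm) above the separated molecules at ωB97M-V/def2-TZVP//B3LYP-D3(BJ)/def2-SVP in the gas phase. Going from electronic energy to free energy (harmonic, 1 atm) at B3LYP-D3(BJ)/def2-SVP in the gas phase raises the barrier, counted from the separated molecules, by 13.4 kcal/mol.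

Low modes are the next setting, and their treatment after Grimme brings a 20.0 kcal/mol barrier in free energy (low modes after Grimme, 1 atm) above the separated molecules at ωB97M-V/def2-TZVP//B3LYP-D3(BJ)/def2-SVP in the gas phase.

The standard state is the last setting. The harmonic treatment there gives a 17.4 kcal/mol barrier in free energy (harmonic, 1 M) above the separated molecules at ωB97M-V/def2-TZVP//B3LYP-D3(BJ)/def2-SVP in the gas phase, and the treatment after Grimme gives an 18.1 kcal/mol barrier in free energy (low modes after Grimme, 1 M) above the separated molecules at ωB97M-V/def2-TZVP//B3LYP-D3(BJ)/def2-SVP in the gas phase.

The path ends with a -46.4 kcal/mol reaction energy in electronic energy between the minima at the two ends of the path at B3LYP-D3(BJ)/def2-SVP in the gas phase. The step has a -52.6 kcal/mol reaction energy in electronic energy between the minima at the two ends of the path at ωB97M-V/def2-TZVP//B3LYP-D3(BJ)/def2-SVP in the gas phase.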